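Let us walk through this case together. What could the forecaster see? It had the structures and the bonds that change. What could it not see? It had no number from the calculation. You get the same view of the reaction as drawn: `O=C(Cn1c2cc(ccc2sc1=O)Cl)N1CCC(CC1)C(NC[C@@:8]1([O:3][C:2](=[O:1])C)[CH2:5]CCc2ccc(cc12)OC)=O>>c12ccc(cc2[C:8](CNC(=O)C2CCN(C(Cn3c(=O)sc4c3cc(Cl)cc4)=O)CC2)=[CH:5]CC1)OC.C[C:2]([OH:1])=[O:3]`

As drawn, the step is a loss of acetic acid from an acetate.

Read the left side. C8 carries O3 of the acetate group, the aryl ring, a side chain with an amide, and C5, which bears H5. Which bonds must change? C8-O3 and C5-H5 break, and O1-H5 forms. C8-C5 rises to a double bond, O3-C2 rises to a double bond, and C2-O1 falls to a single bond.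

So what did the forecaster make of this? The forecaster expected a strongly asynchronous transition state. It reasoned that C8-O3 would break well ahead of the proton transfer and leave an ion-pair-like arrangement. The forecaster reasoned that a tertiary benzylic C8 would carry the positive charge well, so the barrier should fall clearly below that of a simple tertiary alkyl acetate. It thought the amide nitrogen on the side chain would slightly destabilise the cationic centre. The forecaster argued that a weak contact from the amide to the ester in the reactant would be partly lost at the transition state. Both effects should push the barrier up a little. The forecaster concluded with a single figure for the barrier.

And the hydrogen? The forecaster reasoned that a cation-like C8 should acidify C5-H5 and that the acetate-like O1 should be a good base. It pictured the proton roughly between C5 and O1 and a bit nearer to carbon. It expected O1-H5 in the transition state to be slightly longer than C5-H5.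

Now to the calculation. Behind the energies and structures stands a neural network potential named OrbMol v2. The potential approximates ωB97M-V in def2-TZVPD. Each electronic energy includes a correction from a small network taught on related steps at the potential's target DFT level. Counting starts at the reactant-side minimum, in gas-phase electronic energy.

How high is the climb? The calculation arrives at a barrier that comes to 38.5 kcal/mol. The blind forecast of 37.0 kcal/mol for the barrier lay 1.5 kcal/mol too low. The step as a whole comes with a 6.3 kcal/mol reaction energy between the minima at either end, with the products still together as one complex. The path was traced from a single initial conformer.

What does the saddle point look like? GFN2-xTB supplied the bond orders, of Wiberg's kind. Take the bond to the acetate oxygen. The reactant has a C8-O3 length of 1.48 Å at the start of the path, and the saddle point has a C8-O3 distance of 2.51 Å in the transition state. In bond order you read C8-O3 with a bond order of 0.07. Between the two ring carbons you find C8-C5 with a bond order of 1.31. The acetate unit shows C2-O1 with a bond order of 1.36 and O3-C2 with a bond order of 1.56.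

What about H5 and its carbon? The reactant has a C5-H5 separation of 1.09 Å at the reactant end of the path. The saddle point carries C5-H5 with a bond order of 0.59. Its computed structure has C5-H5 at 1.21 Å at the saddle. The forecast of 1.27 Å for C5-H5 came out 0.06 Å too long.

And the oxygen that receives H5? The product has an O1-H5 length of 0.98 Å at the end of the path. The saddle point carries O1-H5 with a bond order of 0.23. Its geometry shows O1-H5 measuring 1.51 Å at the saddle point. The guess of 1.36 Å for O1-H5 turned out 0.15 Å too short. Zero-point energy is not part of the electronic energies, and a hydrogen moves in this step. A hydrogen bond that is not drawn joins a hydrogen on nitrogen to O1 at the start and at the saddle point.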